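`O=[C:5]1[CH2:8][CH:2]=[CH:9][CH2:3][O:7]1>>O=[C:5]=[O:7].[CH2:8]=[CH:2][CH:9]=[CH2:3]`

`O=[C:5]1[CH2:8][C:2](c2ccc(Br)cc2)=[CH:9][CH2:3][O:7]1>>O=[C:5]=[O:7].Brc1ccc([C:2](=[CH2:8])[CH:9]=[CH2:3])cc1`

As drawn, from left to right, either reaction is a retro-hetero-Diels-Alder loss of carbon dioxide from a 3,6-dihydro-2-pyranone to a diene.

What stays the same in the hydrogen member and the 4-bromophenyl member is the kind of molecule each starts from, a six-membered cyclic ester with one ring double bond. Its ring runs from the carbonyl carbon C5 to the methylene carbon C8, on to C2, across the double bond C2-C9 to C9, then to the methylene carbon C3 and the ring oxygen O7, which is bonded back to C5. In both members two ring bonds break, C8-C5 and C3-O7, and no bond forms between atoms that were unbonded. C8-C2 rises to a double bond, C9-C3 rises to a double bond, O7-C5 rises to a double bond, and C2-C9 drops to a single bond. C5, O7 and the carbonyl oxygen leave as carbon dioxide, the product common to both members. The chain C8, C2, C9, C3 remains as the diene. The one change is the group on C2: the hydrogen member has a hydrogen atom there, and the 4-bromophenyl member has a benzene ring with bromine at the position opposite its point of attachment. C2 is an end of neither breaking bond, and it is bonded to C8, an end of C8-C5. The group stays on C2 in the diene of the 4-bromophenyl member.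

The geometries come from B3LYP-D3(BJ)/def2-SVP for both kinds of energy, the harmonic frequencies from the same level; the level and the medium stay the same throughout: B3LYP-D3(BJ)/def2-SVP, in the gas phase; at 1.0 kcal/mol or less a gap counts as too close to call; for either member a barrier is the height above the reactant at its lowest located minimum; zero-point-corrected means that the zero-point energy of the harmonic vibrations is added to the electronic energy.

In electronic energy one finds a barrier of 40.3 kcal/mol for the hydrogen member and of 36.7 kcal/mol for the 4-bromophenyl member: the 4-bromophenyl member has the lower barrier, by 3.6 kcal/mol.

The hydrogen member comes to a barrier of 37.9 kcal/mol in the zero-point-corrected energy, the 4-bromophenyl member to one of 34.4 kcal/mol; the gap is 3.5 kcal/mol, and the lower barrier is the 4-bromophenyl member's.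

The change from electronic energy to the zero-point-corrected energy moves the hydrogen member's barrier by -2.4 kcal/mol and the 4-bromophenyl member's by -2.3 kcal/mol; the 4-bromophenyl member's barrier less the hydrogen member's makes a gap of -3.6 kcal/mol before the change and of -3.5 kcal/mol after, a move of 0.1 kcal/mol.

Among 387 counted pairs that 306 reactions of the class form, 2.5 kcal/mol is the median size of a barrier's move and 0.1 kcal/mol that of a gap's; eight of ten gaps move by 0.4 kcal/mol or less; 267 of the pairs have a gap that is called in electronic energy: in the zero-point-corrected energy the order is kept in 257 of these, turned round in none and too close to call in 10; this pair is among those counted.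

If a further pair of this class is in question, take the gap in electronic energy as the estimate of the gap in the zero-point-corrected energy, usually to within 0.4 kcal/mol; a single barrier is another matter: its median move, 2.5 kcal/mol, is at least twice the gap's, 0.1 kcal/mol; these numbers are on the change of the kind of energy alone, not on how true the harmonic treatment is.

The gap of this pair moves by 0.1 kcal/mol, which lies within the 0.4 kcal/mol that covers eight cases of ten; the order of the two holds, with the 4-bromophenyl member the lower in electronic energy as in the zero-point-corrected energy.

How often such an estimate holds was counted on some computed cases of the class; for further cases it may hold less often.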